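`N#C[C:3]1=[CH:6]C[CH:2]=[CH:9]1.N#C[C:1]#[CH:5]>>N#C[C:3]1=[CH:9][C@H:2]2C[C@@H:6]1[C:1](C#N)=[CH:5]2`

`C[C:3]1=[CH:6]C[CH:2]=[CH:9]1.N#C[C:1]#[CH:5]>>C[C:3]1=[CH:9][C@@H:2]2C[C@H:6]1[C:1](C#N)=[CH:5]2`

The two reactions shown share their class: either one, taken from left to right as drawn, is a Diels-Alder reaction with an alkyne as the dienophile.

One group on C3 is all that separates the two reactions: the cyano member carries a cyano group there, the methyl member a methyl group. On the left-hand side of each stands a substituted cyclopentadiene, a five-membered ring with double bonds at C6-C3 and C9-C2 and a methylene carbon joining C6 to C2. Beside it stands a terminal alkyne, with its triple bond at C1-C5 and a cyano group on C1. On the right-hand side stands one bicyclic molecule: a six-membered ring of C6, C3, C9, C2, C5 and C1, bridged across C6 and C2 by that methylene carbon. Two bonds form, C6-C1 and C2-C5, and no bond breaks outright. C6-C3 drops to a single bond, and so does C9-C2. C3-C9 rises to a double bond. C1-C5 drops from a triple to a double bond. On both sides the changed group is bonded to C3, an atom whose own bonds change. C3 takes no new partner; it is the neighbour of C6, where C6-C1 forms, and C9 stands between it and C2.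

Only the medium changes; the reaction energies stay electronic and at B3LYP-D3(BJ)/def2-SVP; one definition serves both members: right-hand side less left-hand side, taken between the separate, relaxed molecules of the two sides; which member has the lower, that is the more negative, reaction energy is said only for differences above 1.0 kcal/mol; the structures of reactants and products were optimised once, in the gas phase, and both media use them. In the gas phase, -38.1 kcal/mol is computed as the reaction energy of the cyano member, -40.0 kcal/mol as that of the methyl member: a difference of 1.9 kcal/mol, and the methyl member lies lower. In a conductor-like polarizable continuum model of acetonitrile the cyano member shows a reaction energy of -38.3 kcal/mol, the methyl member one of -39.6 kcal/mol; the difference comes to 1.3 kcal/mol, and the lower value belongs to the methyl member. The difference, the methyl member's reaction energy less the cyano member's, is itself a reaction energy: that of a formal exchange, the methyl member's reaction run forwards and the cyano member's run backwards. As the medium changes, the cyano member's reaction energy shifts by -0.2 kcal/mol, the methyl member's by +0.4 kcal/mol; with its sign, the difference is -1.9 kcal/mol before and -1.3 kcal/mol after the change, 0.6 kcal/mol apart. From 89 reactions of this class 67 pairs were formed and counted: by size, reaction energies shift by 1.1 kcal/mol in the median and differences change by 0.4 kcal/mol; eight in ten differences change by no more than 0.9 kcal/mol; 53 pairs can be ranked in the gas phase, and in the conductor-like model of acetonitrile the ranking is unchanged in 46, reversed in none and lost, as too close, in 7; this pair is part of that count. In the case of one more pair from this class, the difference in the gas phase serves as the estimate in the conductor-like model of acetonitrile, to within 0.9 kcal/mol eight times out of ten; in 46 of the 53 ranked pairs the lower member stays the same; single reaction energies are shifted at least twice as much, 1.1 kcal/mol against 0.4 kcal/mol in the median; agreement between the two settings is counted; the accuracy of the continuum model is a separate matter. Carried over unchanged, this pair's difference would be off by 0.6 kcal/mol, within the 0.9 kcal/mol allowed; and the methyl member keeps the lower reaction energy from the gas phase to the conductor-like model of acetonitrile.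

How often such an estimate holds was counted on some computed cases of the class; for further cases it may hold less often.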